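Cyanomethyl member: `C[C@@:5]1(CC#N)[CH2:7][CH:1]=[N:3]1>>C/[C:5](CC#N)=[N:3]\[CH:1]=[CH2:7]`. Acetoxy member: `CC(=O)O[C@:5]1(C)[CH2:7][CH:1]=[N:3]1>>CC(=O)O/[C:5](C)=[N:3]/[CH:1]=[CH2:7]`. One class holds both reactions shown: taken from left to right as drawn, either one is a four-electron ring opening of a 1-azetine.

One group is swapped between the two: a cyanomethyl group in the cyanomethyl member, an acetoxy group in the acetoxy member. On the left-hand side of each reaction stands a four-membered ring with one nitrogen in it. On the right-hand side stands an open chain, with C7, C1, N3 and C5 in a row. In both members C7-C5 breaks, which opens the ring. C1-N3 drops to a single bond, while C7-C1 and N3-C5 each rise to a double bond. The swapped group sits directly on C5, an atom whose bonds change, on both sides. Its neighbours among the ring atoms are C7 and N3 on the left-hand side; on the right-hand side, N3 alone is bonded to C5. The cyanomethyl group is joined to C5 through its methylene carbon, the acetoxy group through an oxygen.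

The structures of reactants and products were optimised once, in the gas phase, and both media use them; reaction energies are ranked with their signs, the more negative being the lower, and not ranked at 1.0 kcal/mol or less apart; right-hand side less left-hand side, taken between the reactant and the product, each at its lowest located minimum: that is either member's reaction energy; what is compared throughout is the electronic reaction energy at B3LYP-D3(BJ)/def2-SVP. The cyanomethyl member's reaction energy in the gas phase amounts to -7.5 kcal/mol, the acetoxy member's to -10.4 kcal/mol; the acetoxy member's reaction energy is the lower of the two, by 2.9 kcal/mol. For the reaction energy in a conductor-like polarizable continuum model of acetonitrile the calculation returns -7.1 kcal/mol for the cyanomethyl member and -10.0 kcal/mol for the acetoxy member; the difference comes to 2.9 kcal/mol, and the lower value belongs to the acetoxy member. Run the acetoxy member's reaction forwards and the cyanomethyl member's backwards, on paper: the energy of that exchange is the acetoxy member's reaction energy less the cyanomethyl member's. Putting the conductor-like model of acetonitrile in place of the gas phase shifts the cyanomethyl member's reaction energy by +0.4 kcal/mol and the acetoxy member's by +0.4 kcal/mol: the difference stays at -2.9 kcal/mol, the same to the tenth. For 313 pairs from 264 reactions of the class, a reaction energy shifts by 0.9 kcal/mol in the median, a difference by 0.4 kcal/mol (sizes only); eight in ten differences change by 0.8 kcal/mol at most; ranking is possible in the gas phase for 232 pairs: in the conductor-like model of acetonitrile the ranking comes out the same in 218, opposite in none, too close to call in 14; this pair is part of that count. For a pair of the class that was not counted, estimate the difference in the conductor-like model of acetonitrile by the one in the gas phase; eight times out of ten the two lie within 0.8 kcal/mol; the ranking is kept in 218 of 232 ranked pairs; single reaction energies are shifted at least twice as much, 0.9 kcal/mol against 0.4 kcal/mol in the median; what is measured is the change of medium, not the error of the continuum model. The rule holds exactly here: the difference is the same to the tenth at both settings; the ranking is the same both times: the acetoxy member lies lower in the gas phase and in the conductor-like model of acetonitrile.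

How often such an estimate holds was counted on some computed cases of the class; for further cases it may hold less often.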